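How high a barrier stands between this radical and its new ring? Here is the step as we draw it on the board: `C1CC(F)(F)Cc2c1n(-c1[c:5]c(c(C)cc1)OC[CH:8]=[CH2:3])c(C)c2C>>[C@H:8]1([c:5]2c(c(C)ccc2-n2c(c(c3c2CCC(C3)(F)F)C)C)OC1)[CH2:3]`. As drawn, the step is a closure of a five-membered ring by an aryl radical onto an allyl group.

Let us read the left side together. C5 is the radical carbon of the benzene ring and carries no substituent. One of its ring neighbours bears the nitrogen of the fused bicyclic group. The other bears the ether oxygen, and that oxygen is linked through a methylene group to C8. C8 is double-bonded to the terminal carbon C3. On the right side, C8-C5 is a new bond, C3-C8 becomes single, and the radical centre sits on C3, a methylene group outside the new ring.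

Two geometric questions are open for us. How close do C8 and C5 come at the saddle point? And how far has C3-C8 stretched there?

Our reactant shows C3-C8 of length 1.32 Å at the reactant end. In the next picture, the calculation places a C8-C5 distance of 2.34 Å at the saddle point, alongside a C3-C8 distance of 1.34 Å at the saddle point. On the right side of the board we have a C8-C5 length of 1.52 Å at the path's product end, with C3-C8 at 1.49 Å at the path's end.

Now we return to the question at the top of the board. For the energies, the zero is the reactant-side minimum, with gas-phase electronic energy. Energies and geometries were produced by OrbMol v2 (a neural network potential). The radical carbon faces a 3.2 kcal/mol barrier. And what lies on the other side of that barrier? We find a reaction energy of -36.5 kcal/mol from the first minimum to the last. The path was followed from a single initial conformer. The potential approximates ωB97M-V in def2-TZVPD.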